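`CC(C)/[CH:9]=[S+:6]/[O-:7].C1CC([CH:4]=[CH2:2])C1>>CC(C)[C@@H:9]1[S:6][O:7][C@@H:4](C2CCC2)[CH2:2]1`

`CC(C)/[CH:9]=[S+:6]/[O-:7].Fc1cccc([CH:4]=[CH2:2])c1>>CC(C)[C@H:9]1[S:6][O:7][C@H:4](c2cccc(F)c2)[CH2:2]1`

The two reactions drawn here belong to one class: read from left to right, each is a 1,3-dipolar cycloaddition of a sulfine (a thiocarbonyl oxide) to an alkene.

The single change between the two reactions is the group on C4: the cyclobutyl member carries a saturated ring of four carbon atoms there, joined through one ring carbon, and the 3-fluorophenyl member carries a benzene ring with a fluorine atom meta to the ring carbon joined to C4. The dipole is the same in both: a sulfine whose carbon C9 bears an isopropyl group and a hydrogen atom, with C9 double-bonded to S6 and S6 bonded to O7. S6 has a formal positive charge and O7 a formal negative charge. The alkene in each reaction is a terminal one, with C4 double-bonded to the methylene carbon C2. Two bonds form: C9-C2 joins the sulfine carbon to the methylene end, and O7-C4 joins the oxygen to the substituted alkene carbon. No bond breaks. C9-S6 drops to a single bond, and C2-C4 drops to a single bond. The varied group stands directly on C4, an atom that gains a bond to O7; the fluorine atom of the 3-fluorophenyl member lies four bonds from C4. Each product is a saturated ring of five atoms, running C9, S6, O7, C4, C2, with the isopropyl group on C9 and the varied group on C4. Neither S6 nor O7 carries a formal charge there.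

The energies at both levels rest on the geometries optimised at B3LYP-D3(BJ)/def2-SVP; electronic energy and the gas phase apply to every barrier here; at 1.0 kcal/mol or less a gap counts as too close to call; both members' barriers are counted from the separated molecules. The members are compared by their exo transition states, and the endo ones are left out. At B3LYP-D3(BJ)/def2-SVP one finds a barrier of 7.3 kcal/mol for the cyclobutyl member and of 6.1 kcal/mol for the 3-fluorophenyl member, a gap of 1.2 kcal/mol with the 3-fluorophenyl member as the lower. At ωB97M-V/def2-TZVP, the cyclobutyl member has a barrier of 18.2 kcal/mol and the 3-fluorophenyl member one of 17.6 kcal/mol; at 0.6 kcal/mol apart the two are too close to call. The cyclobutyl member's barrier moves by +10.9 kcal/mol from B3LYP-D3(BJ)/def2-SVP to ωB97M-V/def2-TZVP, the 3-fluorophenyl member's by +11.5 kcal/mol; the 3-fluorophenyl member's barrier less the cyclobutyl member's makes a gap of -1.2 kcal/mol before the change and of -0.6 kcal/mol after, a move of 0.6 kcal/mol. Over 436 counted pairs, made of 356 reactions of this class, barriers move by 11.6 kcal/mol in the median, gaps by 0.7 kcal/mol, each taken without its sign; in eight of ten pairs the gap moves by 1.1 kcal/mol at most; 297 of the pairs have a gap that is called at B3LYP-D3(BJ)/def2-SVP: at ωB97M-V/def2-TZVP the order is kept in 249 of these, turned round in none and too close to call in 48; this pair is one of those counted. With a further pair of the class in view, carry the gap over from B3LYP-D3(BJ)/def2-SVP to ωB97M-V/def2-TZVP unchanged and allow 1.1 kcal/mol, which covers eight cases of ten; a barrier by itself moves by 11.6 kcal/mol in the median, at least twice as far as a gap (0.7 kcal/mol); these numbers leave aside how near either level comes to the truth. For this pair the gap's move is 0.6 kcal/mol: within the 1.1 kcal/mol that covers eight cases of ten; the order of the two is called at B3LYP-D3(BJ)/def2-SVP and too close to call at ωB97M-V/def2-TZVP.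

How often such an estimate holds was counted on some computed cases of the class; for further cases it may hold less often.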